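At the top of the barrier, how much of the new bond is actually there? Here is the step you are looking at: `C/[CH:4]=[CH:9]/[CH+][C:8](c1ccccc1)=[CH2:1]>>C[C@@H:4]1[CH2:1][C+:8](c2ccccc2)C=[CH:9]1`. Read the left side along the chain. C1 is a methylene end, double-bonded to C8, and C8 carries the phenyl group. C8 is joined to the cationic carbon, whose other neighbour is C9, and C9 is double-bonded to C4, which bears the methyl group. Now the right side. C1 and C4 are joined. The product ring has five members, all of them carbon. The step drawn here, read from left to right, is a 4 pi electrocyclic ring closure of a pentadienyl cation.

Which bonds have to change? C1-C4 forms, and nothing breaks. C1-C8 drops to a single bond, and so does C9-C4. The ring keeps a double bond between C9 and the carbon that was cationic on the left, and the formal positive charge of the product stands on C8, beside the phenyl group.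

That leaves you with some open questions. How long is the new contact at the transition state? How much double-bond character have C1-C8 and C9-C4 given up there? What happens to the charge on the two carbons that meet? And how high is the climb?

By bond order is meant the Wiberg bond order in the IAO basis, by charge the IAO charge, at B3LYP-D3(BJ)/def2-SVP.

Take the distance first. The optimised saddle point has a C1-C4 distance of 2.46 Å at the transition state, against a C1-C4 distance of 1.54 Å at the product end of the path. What about the bonds themselves? The calculation has C1-C4 with a bond order of 0.28 at the transition state, C1-C8 with a bond order of 1.46 and C9-C4 with a bond order of 1.39. That brings you back to the opening question: C1-C4 has covered 19% of the way to its product bond order, and this is an early transition state.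

Now look at the two carbons that meet. The methylene end appears as C1 with a charge of -0.17 e at the reactant end of the path and as C1 with a charge of -0.19 e at the transition state. On the methyl side you find C4 with a charge of 0.06 e at the reactant end of the path and C4 with a charge of 0.03 e at the transition state.

Only now do we turn to energy. What follows is electronic energy at ωB97M-V/def2-TZVP on geometries from B3LYP-D3(BJ)/def2-SVP in the gas phase wherever nothing else is named, with each barrier counted from the reactant at its lowest located minimum. How high is the climb? The ring closure has to pass a 7.4 kcal/mol barrier in electronic energy above the reactant at its lowest located minimum at ωB97M-V/def2-TZVP//B3LYP-D3(BJ)/def2-SVP in the gas phase. And where does the step end? It comes out with a reaction energy in electronic energy between the separate, relaxed molecules of the two sides at ωB97M-V/def2-TZVP//B3LYP-D3(BJ)/def2-SVP in the gas phase that comes to -28.9 kcal/mol.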